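The ring of reacting atoms at the saddle point, the ring in which the bonds change, draws its six atoms from the two molecules of this reaction: `CO[B:5](OC)[CH2:7]/[CH:1]=[CH:2]/Cl.FC(F)C[CH:6]=[O:3]>>CO[B:5](OC)[O:3][C@@H:6](CC(F)F)[C@@H:2](Cl)[CH:1]=[CH2:7]`. The step drawn here, read from left to right, is an allylboration of an aldehyde.

Four of the six atoms come from the boron compound on the left: B5, C7, C1 and C2. The other two, C6 and O3, are the carbonyl carbon and the carbonyl oxygen of the aldehyde. Read in sequence, the ring at the saddle point runs B5, C7, C1, C2, C6, O3 and back to B5, and its shape is a chair.

Now the groups on these atoms. B5 carries two methoxy groups and is joined to the methylene carbon C7. C7 is bonded to C1, and C1 is joined by a double bond to C2. C2 carries a chlorine atom and one hydrogen, and as drawn the chlorine and C7 stand trans across the double bond. The chlorine therefore sits directly on a reacting carbon. In the aldehyde, C6 carries one hydrogen and a methylene group, and that methylene group leads on to a carbon bearing two fluorine atoms. This fluorine-bearing carbon lies outside the ring of reacting atoms, one carbon away from C6.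

Two sigma bonds form in this step. C2-C6 forms between the chlorine-bearing alkene carbon and the carbonyl carbon, and B5-O3 forms between boron and the carbonyl oxygen. One bond breaks: C7-B5 is lost, and the boron leaves the carbon chain. Three further bonds change their order. C1-C7 rises to a double bond, C2-C1 drops to a single bond, and O3-C6 drops to a single bond.

The product is an open chain in which boron is bound to three oxygen atoms: the two of the methoxy groups and O3. O3 sits on C6, which still bears the fluorinated side chain. C6 is now bonded to C2, which keeps its chlorine and carries a terminal vinyl group made of C1 and C7. C2 and C6 are both drawn as stereocentres in the product.

How far a bond has come means the share that it has made of its change in Wiberg bond order between the path's two ends; energies are electronic, at B3LYP-D3(BJ)/def2-SVP, in the gas phase, counted from the complex of the two partners. The barrier comes to 13.2 kcal/mol, the reaction energy to -33.7 kcal/mol. The saddle point has C2-C6 at 2.29 Å (bond order 0.28), B5-O3 at 1.59 Å (bond order 0.65) and C7-B5 at 1.74 Å (bond order 0.68). 39%: so far, on the mean, the three forming and breaking bonds have come at the saddle point; over 67 steps of the class, computed alike, the median is 38%, and the middle eight tenths run from 29% to 45%: this step lies inside that span. Up to a reaction energy of -36.4 kcal/mol, their median, these steps make up the more downhill half, with saddle points at a median of 34%; the other half at 43%: in this class the bonds have come less far at the saddle points of the more downhill steps; this step is of the less downhill half. Three classes computed alike, in the order of their median reaction energies, each with that median and with the median of how far the bonds have come at its saddle points: this step's class, 67 steps: -36.4 kcal/mol, 38%; a four-electron ring opening of a 2H-oxete, 209 steps: -27.6 kcal/mol, 48%; a loss of dinitrogen from a 2,5-disubstituted tetrazole to a nitrile imine, 74 steps: +20.4 kcal/mol, 68%. On a next step of this step's class allow for 9 points to either side of the class's median: eight of ten or more of its steps lie within that; less far the more downhill that next step is.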